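What has to happen to the bonds of `C=[CH:5]/[C:7](N)=[CH:4]\O>>C=[C:5]1[CH:4](O)[CH:7]1N` for this step to reach its product? C4-C5 and C7-H5 have to form, and C5-H5 has to break. The steps of one class all share one pattern of changing bonds between the same elements; in this step a carbon-carbon bond forms, a carbon-hydrogen bond forms, a carbon-hydrogen bond breaks and a carbon-carbon double bond becomes a single bond; the members are steps that start from one molecule, taken from a public data set and computed anew. For the class it counts which bonds change and which of them share an atom, nothing else in the molecule; no member has more than 9 non-hydrogen atoms.

The reactant is an open chain of four carbons with two carbon-carbon double bonds, one from the methylene end to C5 and one from C7 to C4, and a single bond joins C5 to C7. C5 carries H5 as its one hydrogen, C7 carries an amino group and no hydrogen, and C4 carries a hydroxyl group and one hydrogen. C4 and C5 both have C7 as a neighbour and have no bond to each other in the reactant. The hydrogen that C5 gives up is the one that C7 takes up, and these two carbons are direct neighbours. C7-C4 drops to a single bond. At the saddle point the reacting atoms C4, C5, C7 and H5 form a ring of four atoms. The product `C=[C:5]1[CH:7](N)[CH:4]1O` holds a new three-membered carbon ring of C4, C5 and C7: C5 now bears the exocyclic methylene and no hydrogen, C7 bears the amino group and the former H5, and C4 bears the hydroxyl group and its hydrogen.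

The two barriers are taken from the minimum at the reactant end of the path; one level serves throughout, B3LYP-D3(BJ)/def2-SVP, for geometries and harmonic frequencies too; free energies are for an ideal gas at 1 atm, 298.15 K; in this class one molecule passes through the saddle point. Three terms lead from the electronic barrier to the free energy of activation: zero-point energy, thermal enthalpy, and minus the temperature times the entropy, each as a change. The electronic barrier of this step, 92.9 kcal/mol, becomes 88.7 kcal/mol in free energy: the correction amounts to -4.2 kcal/mol. Counted over 53 of the class's steps, the correction has a median of -3.0 kcal/mol; the middle four fifths reach from -4.1 kcal/mol to -1.1 kcal/mol; the step told here lies under that range. To estimate a further step of this class, take 3.0 kcal/mol off its electronic barrier and expect to be within 1.9 kcal/mol, as for at least four in five counted steps. Here: 92.9 kcal/mol less 3.0 kcal/mol leaves 89.9 kcal/mol, against 88.7 kcal/mol computed: 1.2 kcal/mol apart, inside the margin; the margin is the longer of that range's two sides from the median, so a step beyond the end nearer the median can still lie inside it.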